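`CC[C:1](C)=[N+:2]=[N-:6].COC[C:3]#[CH:5]`

At the saddle point of this step the reacting atoms C1, N2, N6, C5 and C3 form a ring of five atoms, and every bond that changes lies in that ring: `CC[C:1](C)=[N+:2]=[N-:6].COC[C:3]#[CH:5]>>CC[C@@:1]1(C)[N:2]=[N:6][CH:5]=[C:3]1COC`. The step drawn here, read from left to right, is a 1,3-dipolar cycloaddition of a diazo compound to an alkyne. The diazo compound `CC[C:1](C)=[N+:2]=[N-:6]` has a chain of three atoms, C1, N2 and N6, with a formal positive charge on N2 and a formal negative charge on N6. C1 carries a methyl group and an ethyl group and bears no hydrogen. The alkyne `[CH:5]#[C:3]COC` has its triple bond between C3 and C5. C5 is the terminal carbon and carries one hydrogen. C3 is the internal carbon and carries a methoxymethyl group: its methylene carbon stands directly on C3, and the ether oxygen stands on that methylene carbon.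

Two new bonds form in the same step. C1-C3 joins the substituted end of the diazo chain to the internal carbon of the alkyne. N6-C5 joins the nitrogen end of the chain to the terminal carbon of the alkyne. No bond breaks. C1-N2, drawn double in the diazo compound, drops to a single bond. C3-C5 is triple in the alkyne and double in the product. N2-N6 is drawn as a double bond on both sides of the reaction.

The product `CC[C@@:1]1(C)[N:2]=[N:6][CH:5]=[C:3]1COC` contains a five-membered ring of three carbons and two nitrogens, and it carries no formal charges. Around the ring the atoms run C1, N2, N6, C5, C3 and back to C1. C1 now has four single bonds, to the methyl group, the ethyl group, N2 and C3; these four differ, and the drawing gives C1 one configuration. C3 keeps the methoxymethyl group and stands in the ring between C1 and C5. C5 keeps its hydrogen and stands between C3 and N6. The two substituted ring carbons, C1 and C3, are thus direct neighbours, joined by the new bond C1-C3.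

At B3LYP-D3(BJ)/def2-SVP in the gas phase: electronic energies, counted from the complex of the two partners; a bond's progress is the share made of its change in Wiberg bond order between the path's two ends. 13.3 kcal/mol up to the saddle point, -53.1 kcal/mol from end to end of the path. The saddle point in numbers: C1-C3 2.33 Å (bond order 0.26) and N6-C5 2.27 Å (bond order 0.27). There the two forming bonds have come 25% of their way on the mean; in its class, 233 steps computed alike, the median is 27% and eight of ten lie between 23% and 30%: this step lies inside that span. These steps split at their median reaction energy, -44.0 kcal/mol: the more downhill half has its saddle points at a median of 25%, the other half at 28%: in this class the bonds have come less far at the saddle points of the more downhill steps; this step is of the more downhill half. Its class beside two others computed alike, in the order of their median reaction energies; each gives that median and the median of how far the bonds have come at the saddle points: this step's own class, 233 steps: -44.0 kcal/mol, 27%; 90 steps of the kind a [3,3]-sigmatropic rearrangement of an allylic imidate to an amide (the Overman type): -19.1 kcal/mol, 45%; 58 steps of the kind a 1,5-electrocyclisation of a vinyldiazo compound to a 3H-pyrazole: -2.4 kcal/mol, 41%. On a next step of this step's class allow for 4 points to either side of the class's median: eight of ten or more of its steps lie within that; less far the more downhill that next step is. At the more reliable ωB97M-V/def2-TZVP the median reaction energy for the 1,5-electrocyclisation of a vinyldiazo compound to a 3H-pyrazole would be about -9 kcal/mol in place of -2.4 kcal/mol.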